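Trust only what the drawing shows. At the reactant end of the path stand two separate molecules, `C[C:9]#[N+:1][CH2-:5]` and `C[C:6]#[C:3]C(F)F`, with no bond between them. On the other side of the arrow stands `C[C:9]1=[N:1][CH2:5][C:6](C)=[C:3]1C(F)F`. As drawn, from left to right, this step is a 1,3-dipolar cycloaddition of a nitrile ylide to an alkyne.

Read the atoms one by one. In the nitrile ylide N1 carries the positive formal charge and stands between two carbons: C9, to which it is triple-bonded and which bears a methyl group, and C5, the methylene end, which carries the negative formal charge. In the alkyne, C3 and C6 are joined by a triple bond; C3 bears the difluoromethyl group and C6 a methyl group. The molecule on the right of the arrow is drawn with a ring of five atoms. Two bonds must form to make it, C9-C3 and C5-C6, and each joins an atom of one molecule to an atom of the other. C3-C6 and C9-N1 are each drawn triple on the left and double on the right.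

The drawing gives no distance and no energy; those must come from the calculation. For all that comes, the level is B3LYP-D3(BJ)/def2-SVP in the gas phase and the energies are given in electronic energy, unless something else is named; a barrier is counted from the complex of the two partners. Likewise, the bond orders are of Wiberg's kind, in the IAO basis.

How far apart do C9 and C3 stand at a point on the climb, and C5 and C6? At 25% of the stretch of the path in which the bonds change the electronic energy at B3LYP-D3(BJ)/def2-SVP in the gas phase is 7.1 kcal/mol above the complex of the two partners, with C9-C3 at 2.46 Å (bond order 0.15), C5-C6 at 2.69 Å (0.14). Where, then, does the transition state lie? The transition state lies at 29% of the stretch of the path in which the bonds change. And how high is it? The calculation finds a barrier in electronic energy above the complex of the two partners at B3LYP-D3(BJ)/def2-SVP in the gas phase that comes to 7.2 kcal/mol. Right beside it stands a barrier in electronic energy above the complex of the two partners at ωB97M-V/def2-TZVP//B3LYP-D3(BJ)/def2-SVP in the gas phase that comes to 8.7 kcal/mol.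

How far have the forming bonds moved at that point, in bond order? The two forming bonds have made 17% of their change in bond order at the transition state, on average: by that measure (under 40% early, over 60% late) it is early; where it lies on the way, in per cent of the stretch, is another measure. Is one of C9-C3 and C5-C6 further along there? At the transition state, C9-C3 and C5-C6 are about equally far along. That is one point only, and a sceptic asks about the whole path. Do C5-C6 and C9-C3 change together, or one after the other? Along the path C5-C6 and C9-C3 change together. Where does each of them reach the middle of its change? C9-C3 reaches half of its change at 57% of the stretch of the path in which the bonds change, and C5-C6 reaches half of its change at 55% of that stretch. Along the path the bonds change in one stage.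

Which lengths do C9-C3 and C5-C6 show past the transition state? At 74% of the stretch of the path in which the bonds change the electronic energy at B3LYP-D3(BJ)/def2-SVP in the gas phase is 28.8 kcal/mol below the complex of the two partners, with C9-C3 at 1.90 Å (bond order 0.76), C5-C6 at 1.96 Å (0.77). At 74% of that stretch the path is not yet at its end: the energy there lies 60.4 kcal/mol above the minimum at the product end of the path. The step carries a reaction energy in electronic energy between the minima at the two ends of the path at B3LYP-D3(BJ)/def2-SVP in the gas phase that comes to -89.2 kcal/mol.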